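`C[Si-:5](C)[S@@H+:8]c1ccc(C(F)(F)F)cc1`

Which of the many numbers quoted for this step is really "the barrier"?

Let us take it patiently, beginning with the structures. Si5 carries two methyl groups and a formal negative charge. Its neighbour S8 carries a formal positive charge, the hydrogen H8 and a benzene ring, and that ring has a trifluoromethyl group opposite the sulfur. The reaction as drawn is `C[Si-:5](C)[S@@H+:8]c1ccc(C(F)(F)F)cc1>>C[SiH:5](C)[S:8]c1ccc(C(F)(F)F)cc1`. On the right the two formal charges are gone and the former H8 stands on Si5: the Si5-H8 bond forms and the S8-H8 bond breaks in the same step.

The step drawn here, read from left to right, is a shift of a hydrogen from sulfur to silicon in the Lewis adduct of a silylene with a single thiol molecule, the second half of the insertion into the S-H bond, computed in the gas phase.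

So there are questions to put. How high is the climb for H8 on its way from sulfur to silicon? How does that number move when we change the kind of energy? And how does it move when we keep the geometries and change the level?

Here the level is ωB97M-V/def2-TZVP//B3LYP-D3(BJ)/def2-SVP in the gas phase, energies are told in electronic energy and a barrier is measured from the reactant at its lowest located minimum, save where something else is named. For the passage of H8, the calculation finds a barrier that comes to 10.3 kcal/mol above the reactant at its lowest located minimum, in electronic energy at ωB97M-V/def2-TZVP//B3LYP-D3(BJ)/def2-SVP in the gas phase.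

Now walk through the kinds of energy, one at a time. Zero-point energy comes next, and with it the step has a barrier that comes to 8.5 kcal/mol above the reactant at its lowest located minimum, in electronic energy with zero-point energy at ωB97M-V/def2-TZVP//B3LYP-D3(BJ)/def2-SVP in the gas phase. Enthalpy brings a barrier that comes to 8.2 kcal/mol above the reactant at its lowest located minimum, in enthalpy at ωB97M-V/def2-TZVP//B3LYP-D3(BJ)/def2-SVP in the gas phase. Free energy then gives a barrier that comes to 9.3 kcal/mol above the reactant at its lowest located minimum, in free energy (harmonic, 1 atm) at ωB97M-V/def2-TZVP//B3LYP-D3(BJ)/def2-SVP in the gas phase.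

The treatment of low modes after Grimme gives each vibration an entropy between that of a harmonic oscillator and that of a free rotor, closer to the rotor the softer the vibration is, while zero-point energy and enthalpy stay harmonic. With this treatment the step shows a barrier that comes to 9.0 kcal/mol above the reactant at its lowest located minimum, in free energy (low modes after Grimme, 1 atm) at ωB97M-V/def2-TZVP//B3LYP-D3(BJ)/def2-SVP in the gas phase.

The standard state is the remaining choice. The harmonic treatment then yields a barrier that comes to 9.3 kcal/mol above the reactant at its lowest located minimum, in free energy (harmonic, 1 M) at ωB97M-V/def2-TZVP//B3LYP-D3(BJ)/def2-SVP in the gas phase. The treatment of low modes yields a barrier that comes to 9.0 kcal/mol above the reactant at its lowest located minimum, in free energy (low modes after Grimme, 1 M) at ωB97M-V/def2-TZVP//B3LYP-D3(BJ)/def2-SVP in the gas phase.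

Now return to electronic energy, keep the geometries and change the level. On the geometries optimised at B3LYP-D3(BJ)/def2-SVP, the saddle point's and those of the minima on both sides, the barrier in electronic energy above the reactant at its lowest located minimum in the gas phase comes to 5.4 kcal/mol at B3LYP-D3(BJ)/def2-SVP, 6.8 kcal/mol at B3LYP/6-31G(d), 7.5 kcal/mol at ωB97X-D/6-311+G(d,p), 8.3 kcal/mol at ωB97X-D/def2-TZVP and 10.3 kcal/mol at ωB97M-V/def2-TZVP.

Each of these can be set against the level on which the geometries were optimised. Taking them in turn, from B3LYP-D3(BJ)/def2-SVP to B3LYP/6-31G(d)//B3LYP-D3(BJ)/def2-SVP the barrier, counted from the reactant at its lowest located minimum, rises by 1.4 kcal/mol; both barriers are in electronic energy in the gas phase. Next, from B3LYP-D3(BJ)/def2-SVP to ωB97X-D/6-311+G(d,p)//B3LYP-D3(BJ)/def2-SVP the barrier, counted from the reactant at its lowest located minimum, rises by 2.1 kcal/mol; both barriers are in electronic energy in the gas phase. Then, from B3LYP-D3(BJ)/def2-SVP to ωB97X-D/def2-TZVP//B3LYP-D3(BJ)/def2-SVP the barrier, counted from the reactant at its lowest located minimum, rises by 2.9 kcal/mol; both barriers are in electronic energy in the gas phase.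

Where does the step lead once H8 has arrived on Si5?

The step shows a -56.8 kcal/mol reaction energy between the minima at the two ends of the path, in electronic energy at B3LYP-D3(BJ)/def2-SVP in the gas phase.

It shows a -59.3 kcal/mol reaction energy between the minima at the two ends of the path, in electronic energy at ωB97M-V/def2-TZVP//B3LYP-D3(BJ)/def2-SVP in the gas phase.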